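Question: how far along its path does the saddle point of the step `COC(=O)[c:7]1c(=O)o[cH:8][cH:1][cH:2]1.c1coc([CH:9]=[CH2:3])n1>>COC(=O)[C@@:7]12C(=O)O[C@@H:8]([CH:1]=[CH:2]1)[C@H:9](c1ncco1)[CH2:3]2` lie, and where does that place the step among the steps of its class?

Two bonds have to be made, C7-C3 and C8-C9, and none has to be broken outright. Four further bonds change their order: C2-C1 rises to a double bond, while C7-C2, C1-C8 and C3-C9 each drop to a single bond.

The partners are the pyrone `COC(=O)c1cccoc1=O` and the alkene `C=Cc1ncco1`, and the product is `COC(=O)[C@]12C=C[C@H](OC1=O)[C@H](c1ncco1)C2`. As drawn, from left to right, this step is a Diels-Alder reaction of a 2-pyrone with an alkene.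

The pyrone is a six-membered ring that holds one ring oxygen and one lactone carbonyl group. Its reacting ends are C7 and C8. C7 carries the methyl ester group and is bonded to the lactone carbonyl carbon and to C2, so two carbonyl groups sit directly on this atom. C8 carries one hydrogen and is bonded to the ring oxygen and to C1. Between these ends lie C2 and C1, each with one hydrogen.

The alkene has two different ends. C3 is a methylene end with two hydrogens. C9 carries one hydrogen and the oxazole ring, attached through the ring carbon that stands between the ring oxygen and the ring nitrogen. The new bonds therefore join the ester-bearing C7 to the methylene end C3, and the oxygen-bearing C8 to the oxazole-bearing C9.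

In the product, C7 has no hydrogen and is bonded to the ester carbon, the lactone carbonyl carbon, C2 and C3. C8 keeps its hydrogen and its ring oxygen, and is now bonded to C1 and C9. C9 keeps its hydrogen and the oxazole ring, and is bonded to C8 and C3. The atoms C7, C2, C1, C8, C9 and C3 now form a carbon ring, and the lactone unit spans this ring from C7 to C8.

How far a bond has come means the share that it has made of its change in Wiberg bond order between the path's two ends; energies are electronic, at B3LYP-D3(BJ)/def2-SVP, in the gas phase, counted from the complex of the two partners. The step has a barrier of 25.7 kcal/mol and a reaction energy of -11.1 kcal/mol. At the saddle point C7-C3 measures 2.14 Å (bond order 0.43) and C8-C9 measures 2.19 Å (bond order 0.37). The 32 steps of its class, computed alike, have a median of 40% for how far the two forming bonds have come at the saddle point, and eight of ten lie between 37% and 42%; here it is 42% on the mean: this step lies at the upper edge of that span, within a point of its end. Of these steps the half with a reaction energy of -13.6 kcal/mol or under has its saddle points at a median of 40%, the other half at 42%: in this class the bonds have come less far at the saddle points of the more downhill steps; this step is of the less downhill half. Three classes computed alike, in the order of their median reaction energies, each with that median and with the median of how far the bonds have come at its saddle points: a loss of carbon dioxide from a dioxazolone to an isocyanate (the Lossen type), 206 steps: -46.1 kcal/mol, 45%; this step's class, 32 steps: -13.6 kcal/mol, 40%; a [1,7]-sigmatropic hydrogen shift, 167 steps: -1.8 kcal/mol, 49%. Within 3 points of the median of this step's class: there lie eight of ten or more of its steps, and so much a next step of the class has to allow for; less far the more downhill that next step is. With the geometries unchanged, a better level, ωB97M-V/def2-TZVP, gives this step a reaction energy of -20.5 kcal/mol. At ωB97M-V/def2-TZVP the median reaction energy for this step's class would be about -21 kcal/mol in place of -13.6 kcal/mol.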